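`CC/[N:3]=[CH:8]/[N:6](C)[C:1](C)=O`

What happens to this acetyl shift when the hydrogen on C8 is replaced by a 3-furyl ring?

Start with what is drawn. In `CC/[N:3]=[CH:8]/[N:6](C)[C:1](C)=O>>CC[N:3](/[CH:8]=[N:6]/C)[C:1](C)=O` the acetyl carbon C1 sits on N6, which also carries a methyl group. N3 carries an ethyl group, and C8 stands between the two nitrogens with its hydrogen. In the 3-furyl member, `CC/[N:3]=[C:8](\c1ccoc1)[N:6](C)[C:1](C)=O`, the ring takes the place of that hydrogen. Across the step, C1-N3 forms and C1-N6 breaks, while N6-C8 rises to a double bond and C8-N3 drops to a single bond. The group that varies sits on C8, next to both reacting nitrogens, and C8 itself neither forms nor breaks a bond.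

Now consider what a forecaster made of these structures. The forecaster pictured C1 bound to both nitrogens at the saddle point. It reasoned that both nitrogens would commit electron density toward C1 and that C8 would be left electron-poor. The forecaster thought that a hydrogen on C8 could do nothing about this, while a 3-furyl ring could push density into C8. The forecaster expected the 3-furyl member to have the lower barrier, and it guessed a figure for the gap between the two members.

What follows is electronic energy at ωB97M-V/def2-TZVP on geometries from B3LYP-D3(BJ)/def2-SVP in the gas phase wherever nothing else is named, with each barrier counted from the reactant at its lowest located minimum. On the order of the two members, the blind forecast that the 3-furyl member would have the lower barrier holds: the barrier in electronic energy above the reactant at its lowest located minimum at ωB97M-V/def2-TZVP//B3LYP-D3(BJ)/def2-SVP in the gas phase for the hydrogen member, 41.6 kcal/mol, is higher than that for the 3-furyl member, 30.4 kcal/mol. The blind forecast of 2.5 kcal/mol for the gap by which the 3-furyl member would lie below the other, both barriers taken in electronic energy above the reactant at its lowest located minimum at ωB97M-V/def2-TZVP//B3LYP-D3(BJ)/def2-SVP in the gas phase, came out 8.7 kcal/mol too small. Set side by side, the barrier in electronic energy above the reactant at its lowest located minimum at ωB97M-V/def2-TZVP//B3LYP-D3(BJ)/def2-SVP in the gas phase of the 3-furyl member lies 11.2 kcal/mol below that of the hydrogen member.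

Turn now to the transition states, and take C1-N3, the new bond at N3. C1-N3 at the transition state of the hydrogen member, 1.77 Å, is longer than that bond at the transition state of the 3-furyl member, 1.65 Å. The bond orders are of Wiberg's kind, in the IAO basis, at B3LYP-D3(BJ)/def2-SVP. On that scale, the share of its change in bond order that C1-N3 has made at the transition state of the hydrogen member, 48%, is smaller than that at the transition state of the 3-furyl member, 58%.

Then take C1-N6, the bond that breaks. C1-N6 at the transition state of the 3-furyl member, 1.77 Å, is longer than that bond at the transition state of the hydrogen member, 1.72 Å, and the share of its change in bond order that C1-N6 has made at the transition state of the 3-furyl member, 53%, is larger than that at the transition state of the hydrogen member, 47%.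

Now look inside each member. For the hydrogen member's pair of bonds, C1-N6 at the transition state of the hydrogen member, 1.72 Å, is shorter than C1-N3, 1.77 Å. In the ring-bearing partner, C1-N6 at the transition state of the 3-furyl member, 1.77 Å, is longer than C1-N3, 1.65 Å. C1-N3 and C1-N6 are about equally far along at the transition state of the hydrogen member, and the transition state is central in both members.

At the end of the step, the reaction energy in electronic energy between the separate, relaxed molecules of the two sides at ωB97M-V/def2-TZVP//B3LYP-D3(BJ)/def2-SVP in the gas phase for the hydrogen member, -0.5 kcal/mol, and that for the 3-furyl member, -0.8 kcal/mol, are about the same.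

Does the C1-N3 distance at the transition state go along with the barrier here?

In this pair the lower barrier in electronic energy above the reactant at its lowest located minimum at ωB97M-V/def2-TZVP//B3LYP-D3(BJ)/def2-SVP in the gas phase goes with the shorter C1-N3 distance at the transition state.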